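Start with the groups around the reacting atoms in this reaction: `CC(=O)[N-:3][N+:4](C)=[CH2:5].C/[CH:9]=[CH:7]/C#N>>CC(=O)[N:3]1[N:4](C)[CH2:5][C@@H:9](C)[C@@H:7]1C#N`. The step drawn here, read from left to right, is a 1,3-dipolar cycloaddition of an azomethine imine to an alkene. What do you see on the azomethine imine? N3 carries the formal negative charge and bears an acetyl group. Its neighbour N4 carries the formal positive charge, bears a methyl group and is double-bonded to C5, a methylene end. And on the alkene? C9 bears a methyl group, C7 bears a cyano group, and these two groups stand trans across the C9-C7 double bond. Which bonds change? Two bonds form: C5-C9 joins the methylene end to the carbon with the methyl group, and N3-C7 joins the acylated nitrogen to the carbon with the cyano group. C5-N4 drops to a single bond, and C9-C7 drops to a single bond. What is new in the product? It has a five-membered ring of N3, N4, C5, C9 and C7, with both nitrogens now neutral and C9 and C7 each a stereocentre. Counted from the separated molecules: electronic energies, gas phase, geometries from B3LYP-D3(BJ)/def2-SVP throughout. The transition state computed for this step is the exo one. Between B3LYP-D3(BJ)/def2-SVP and B3LYP-D3(BJ)/def2-TZVP this step's barrier moves by +4.4 kcal/mol: from 6.0 kcal/mol to 10.4 kcal/mol. That move has a median of +4.2 kcal/mol in its class (97 steps computed alike) and runs from +3.5 kcal/mol to +5.0 kcal/mol in eight of ten: this step lies inside that span. What carries over to a next step computed alike is the barrier at B3LYP-D3(BJ)/def2-SVP plus the class's median, with an allowance of 0.8 kcal/mol, as an estimate of the barrier at B3LYP-D3(BJ)/def2-TZVP: of the steps counted, eight of ten or more bear that out. Taken as it is, this step's barrier at B3LYP-D3(BJ)/def2-SVP misses the one at B3LYP-D3(BJ)/def2-TZVP by 4.4 kcal/mol; the sum with the median, 10.2 kcal/mol, is 0.2 kcal/mol off, within the allowance. The 97 steps counted include this step.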